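Notes to self on the cycloaddition, walked from the reactant end. Start with the two partners as drawn, nothing changed yet. The three-atom partner is `[CH:3]#[N+:7][CH2-:8]`: C3 carries one hydrogen and is triply bonded to N7, N7 bears the formal positive charge, and C8 is the methylene end with the formal negative charge. The alkene partner is `CC(=O)O[CH:4]=[C:5](C)C`: C4 carries the acetoxy oxygen and one hydrogen, C5 carries two methyl groups, and the two carbons are joined by a double bond. The product is `CC(=O)O[C@H:4]1[CH:3]=[N:7][CH2:8][C:5]1(C)C`, a five-membered ring.

Reading the ring off the drawing gives C4, C3, N7, C8, C5 and back to C4. Two bonds form. C3-C4 forms, joining the carbon end of the triple bond to the oxygen-bearing alkene carbon. C8-C5 forms, joining the methylene end to the dimethyl carbon. Inside the alkene, C4-C5 drops to a single bond. In the product C3 and N7 share a double bond, and C4 is a stereocentre.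

Questions I want answered by walking along the path. Where does the transition state lie? How high is the barrier? Do the two new bonds change together or one after the other? The two ends of the alkene carry different groups, and the two ends of the three-atom partner differ as well, so the last question is a real one.

Conventions, written down once so I need not look them up again: the charges are IAO charges and the bond orders are of Wiberg's kind, in the IAO basis. For the energies, barriers are counted from the complex of the two partners; unless something else is named they are given in electronic energy, in the gas phase, at B3LYP-D3(BJ)/def2-SVP.

Point one, on the reactant side of the stretch. What to look at here is the pair of carbon-carbon gaps where the new bonds will stand, and what bond order each already carries. In the calculation, at 26% of the stretch of the path in which the bonds change the electronic energy at B3LYP-D3(BJ)/def2-SVP in the gas phase is 14.7 kcal/mol above the complex of the two partners, with C3-C4 at 2.45 Å (bond order 0.19), C8-C5 at 2.51 Å (0.18).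

Next thing to pin down is the top of the profile, and the transition state lies at 33% of the stretch of the path in which the bonds change. As for its character, judged by how far the bond changes have come, the transition state is early. For the path itself the calculation gives a barrier of 15.1 kcal/mol in electronic energy above the complex of the two partners at B3LYP-D3(BJ)/def2-SVP in the gas phase. A single-point energy on the same geometries returns a barrier of 16.5 kcal/mol in electronic energy above the complex of the two partners at ωB97M-V/def2-TZVP//B3LYP-D3(BJ)/def2-SVP in the gas phase.

Then the question about the two new bonds at the top. There, at the transition state, C3-C4 and C8-C5 are about equally far along. For the whole stretch the midpoints of the two changes are the thing to check: C3-C4 is half changed at 50% of the stretch of the path in which the bonds change, and C8-C5 is half changed at 49% of that stretch. On the sequence as the calculation settles it, along the path C8-C5 and C3-C4 change together. As to the overall form, the path runs in one stage.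

Last point, at the product end of the stretch. Look again at the same two distances, now as ring bonds, and at where the energy stands relative to the starting complex. Computed there, at 98% of the stretch of the path in which the bonds change the electronic energy at B3LYP-D3(BJ)/def2-SVP in the gas phase is 45.6 kcal/mol below the complex of the two partners, with C3-C4 at 1.68 Å (bond order 0.92), C8-C5 at 1.73 Å (0.91).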